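The bonds to make and break in `O=[C:9]([CH:6]=[N+:2]=[N-:1])[CH2:3]Cc1c(F)c(F)c(F)c(F)c1F>>[N:1]#[N:2].O=[C:9]=[CH:6][CH2:3]Cc1c(F)c(F)c(F)c(F)c1F` are these: C3-C6 forms, C3-C9 breaks and C6-N2 breaks. As drawn, from left to right, this step is a Wolff rearrangement. For someone planning to make this compound, the drawing tells the story plainly. C3, a methylene carbon of the chain, starts on the carbonyl carbon C9 and ends on C6, the carbon that carries N2. The two nitrogen atoms N1 and N2 leave as `N#N`. C9-C6 rises to a double bond, and C9 keeps its oxygen. The organic product is `O=C=CCCc1c(F)c(F)c(F)c(F)c1F`. The ring with its five fluorine atoms is carried along, unchanged as drawn.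

How high is the barrier to this change, what is the reaction energy, and how much do those numbers differ from level to level? The saddle point and the minima on both sides were optimised at B3LYP-D3(BJ)/def2-SVP, and every other level here is a single point on those geometries. Energies are given in electronic energy at B3LYP-D3(BJ)/def2-SVP in the gas phase, unless something else is named, and a barrier is counted from the reactant at its lowest located minimum. The starting material faces a barrier in electronic energy above the reactant at its lowest located minimum at B3LYP-D3(BJ)/def2-SVP in the gas phase that comes to 44.7 kcal/mol. Across the whole step, the calculation finds a reaction energy of -22.4 kcal/mol in electronic energy between the separate, relaxed molecules of the two sides at B3LYP-D3(BJ)/def2-SVP in the gas phase.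

Now the same structures at the other levels, one name after another, beginning with B3LYP/6-31G(d). This single point yields a barrier in electronic energy above the reactant at its lowest located minimum at B3LYP/6-31G(d)//B3LYP-D3(BJ)/def2-SVP in the gas phase that comes to 41.4 kcal/mol. For the two sides it yields a reaction energy of -26.9 kcal/mol in electronic energy between the separate, relaxed molecules of the two sides at B3LYP/6-31G(d)//B3LYP-D3(BJ)/def2-SVP in the gas phase. In electronic energy in the gas phase, the change from B3LYP-D3(BJ)/def2-SVP to B3LYP/6-31G(d)//B3LYP-D3(BJ)/def2-SVP lowers the barrier, counted from the reactant at its lowest located minimum, by 3.3 kcal/mol.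

Next comes M06-2X/6-311+G(d,p). The starting material now faces a barrier in electronic energy above the reactant at its lowest located minimum at M06-2X/6-311+G(d,p)//B3LYP-D3(BJ)/def2-SVP in the gas phase that comes to 37.8 kcal/mol. Between the two sides stands a reaction energy of -32.0 kcal/mol in electronic energy between the separate, relaxed molecules of the two sides at M06-2X/6-311+G(d,p)//B3LYP-D3(BJ)/def2-SVP in the gas phase. In electronic energy in the gas phase, the change from B3LYP-D3(BJ)/def2-SVP to M06-2X/6-311+G(d,p)//B3LYP-D3(BJ)/def2-SVP lowers the barrier, counted from the reactant at its lowest located minimum, by 6.8 kcal/mol.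

Then ωB97X-D/6-311+G(d,p) takes its turn. The computed step has a barrier in electronic energy above the reactant at its lowest located minimum at ωB97X-D/6-311+G(d,p)//B3LYP-D3(BJ)/def2-SVP in the gas phase that comes to 39.0 kcal/mol. Its two sides are separated by a reaction energy of -30.3 kcal/mol in electronic energy between the separate, relaxed molecules of the two sides at ωB97X-D/6-311+G(d,p)//B3LYP-D3(BJ)/def2-SVP in the gas phase. In electronic energy in the gas phase, the change from B3LYP-D3(BJ)/def2-SVP to ωB97X-D/6-311+G(d,p)//B3LYP-D3(BJ)/def2-SVP lowers the barrier, counted from the reactant at its lowest located minimum, by 5.6 kcal/mol.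

The remaining single point is ωB97M-V/def2-TZVP. Here the saddle point carries a barrier in electronic energy above the reactant at its lowest located minimum at ωB97M-V/def2-TZVP//B3LYP-D3(BJ)/def2-SVP in the gas phase that comes to 34.6 kcal/mol. For the whole step there is a reaction energy of -33.5 kcal/mol in electronic energy between the separate, relaxed molecules of the two sides at ωB97M-V/def2-TZVP//B3LYP-D3(BJ)/def2-SVP in the gas phase. In electronic energy in the gas phase, the change from B3LYP-D3(BJ)/def2-SVP to ωB97M-V/def2-TZVP//B3LYP-D3(BJ)/def2-SVP lowers the barrier, counted from the reactant at its lowest located minimum, by 10.1 kcal/mol.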